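`C[C:2](=O)[O:9]/[C:8](C)=[N:4]/C1CCCC1>>C[C:2](=O)[N:4](C1CCCC1)[C:8](C)=[O:9]`

`COC/[N:4]=[C:8](\C)[O:9][C:2](C)=O>>COC[N:4]([C:8](C)=[O:9])[C:2](C)=O`

Taken from left to right as drawn, the one reaction is a Mumm rearrangement and so is the other.

The single change between the two reactions is the group on N4: a cyclopentyl group in the cyclopentyl member, a methoxymethyl group in the methoxymethyl member. On the left-hand side of each reaction stands a single molecule in which C8 carries a methyl group, a double bond to N4 and a single bond to O9, while O9 carries the acetyl group whose carbonyl carbon is C2. On the right-hand side stands a single isomer of that molecule, in which N4 bears two acetyl groups, one with C2 as its carbonyl carbon and one with C8. The new bond on the right-hand side is N4-C2, and O9-C2 is lost. C8-O9 rises to a double bond, and C8-N4 drops to a single bond. On both sides the varied group is bonded directly to N4, an atom whose bonds change, and its attached carbon stands next to that atom. In the cyclopentyl member that carbon is a ring carbon. In the methoxymethyl member it is a methylene carbon that bears the ether oxygen, with one carbon between that oxygen and N4.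

One definition serves both members: right-hand side less left-hand side, taken between the reactant and the product, each at its lowest located minimum; the same structures, those optimised at B3LYP-D3(BJ)/def2-SVP, are used at both levels; gas phase and electronic energy are common to the four reaction energies; lower means more negative or less positive, and a lower member is named only where the two differ by more than 1.0 kcal/mol.

The cyclopentyl member has a reaction energy of -13.5 kcal/mol at M06-2X/def2-TZVP, the methoxymethyl member one of -17.4 kcal/mol: the methoxymethyl member is lower in reaction energy by 3.9 kcal/mol.

Taken at ωB97M-V/def2-TZVP, the reaction energy is -13.4 kcal/mol in the cyclopentyl member's case and -17.6 kcal/mol in the methoxymethyl member's: the methoxymethyl member is lower in reaction energy by 4.2 kcal/mol.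

Run the methoxymethyl member's reaction forwards and the cyclopentyl member's backwards, on paper: the energy of that exchange is the methoxymethyl member's reaction energy less the cyclopentyl member's.

Between M06-2X/def2-TZVP and ωB97M-V/def2-TZVP the shifts in reaction energy are +0.1 kcal/mol for the cyclopentyl member, -0.2 kcal/mol for the methoxymethyl member; that takes the difference from -3.9 kcal/mol to -4.2 kcal/mol: a change of 0.3 kcal/mol.

For 136 pairs from 109 reactions of the class, signs aside, the median is 0.3 kcal/mol for a reaction energy's shift and 0.2 kcal/mol for a difference's change, and 1.0 kcal/mol bounds the change in eight pairs out of ten; of 103 pairs with a lower member at M06-2X/def2-TZVP, that member is still the lower at ωB97M-V/def2-TZVP in 102, the other one in none, and the call is too close in 1; that count includes this pair.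

If a further pair from the class is to be judged, the difference at M06-2X/def2-TZVP serves as the estimate at ωB97M-V/def2-TZVP, to within 1.0 kcal/mol eight times out of ten; the ranking is kept in 102 of 103 ranked pairs; one reaction energy alone shifts by 0.3 kcal/mol in the median, more than the 0.2 kcal/mol of a difference but short of double; the counts compare one setting with the other and give no verdict on either level.

Held against that rule, this pair's difference changes by 0.3 kcal/mol, within the rule's 1.0 kcal/mol; and the methoxymethyl member keeps the lower reaction energy from M06-2X/def2-TZVP to ωB97M-V/def2-TZVP.

How often such an estimate holds was counted on some computed cases of the class; for further cases it may hold less often.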